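`Cl[C:1]#[N+:7][O-:5].C[C@H](Br)[CH:2]=[O:6]`

Five atoms, C1, N7 and O5 of one molecule and C2 and O6 of the other, make up the ring at the saddle point in which the bonds of this reaction change: `Cl[C:1]#[N+:7][O-:5].C[C@H](Br)[CH:2]=[O:6]>>C[C@H](Br)[C@H:2]1[O:5][N:7]=[C:1](Cl)[O:6]1`. As drawn, from left to right, this step is a 1,3-dipolar cycloaddition of a nitrile oxide to a carbonyl group. The nitrile oxide `Cl[C:1]#[N+:7][O-:5]` is a chain of four heavy atoms: a chlorine atom on C1, C1 joined by a triple bond to N7, and N7 joined by a single bond to O5. As drawn, N7 carries a formal positive charge and O5 a formal negative charge, and the molecule as a whole is neutral. The aldehyde `C[C@H](Br)[CH:2]=[O:6]` is a chain of three carbon atoms that ends in its reacting group: C2 bears one hydrogen and a double bond to O6. The neighbouring carbon on C2 is a stereocentre; it bears a methyl group, a bromine atom and a hydrogen, and none of its bonds changes. Two new bonds form between the molecules. C1-O6 joins the carbon of the nitrile oxide to the carbonyl oxygen, and O5-C2 joins the terminal oxygen of the nitrile oxide to the carbonyl carbon. C1-N7 drops from a triple to a double bond, and O6-C2 drops to a single bond. The product `C[C@H](Br)[C@H:2]1[O:5][N:7]=[C:1](Cl)[O:6]1` holds a new ring through C2, O5, N7, C1 and O6, and the formal charges on N7 and O5 are gone. The chlorine atom stays on C1, now a ring carbon, and C2 is drawn as a new stereocentre beside the one that bears the bromine atom. B3LYP-D3(BJ)/def2-SVP, gas phase, for energies, geometries and harmonic frequencies alike; in this class two molecules meet at the saddle point, and both barriers count from the separated molecules. Vibrations keep half a quantum each even at absolute zero: the zero-point energy; its change on the way to the saddle point goes into the barrier. A correction of +1.2 kcal/mol leads from 5.3 kcal/mol in electronic energy to 6.5 kcal/mol with zero-point energy. Over 47 counted reactions of the class: a median of +1.0 kcal/mol, +0.7 kcal/mol to +1.7 kcal/mol for four in five. For a further reaction of the class: its electronic barrier plus 1.0 kcal/mol, margin 0.7 kcal/mol: enough in at least four of five counted reactions. 5.3 kcal/mol plus 1.0 kcal/mol makes 6.3 kcal/mol; computed: 6.5 kcal/mol; the gap, 0.2 kcal/mol, lies inside the margin.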